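How far along its path does the saddle point of this step lie, and does the step go with the others of its class?

Let us take it patiently, and start with the groups at the reacting atoms as they are drawn in `COC(=O)[CH:3]=[N+:8]=[N-:4].C1CC[C:2](=[S:9])C1>>COC(=O)[C@H:3]1[N:8]=[N:4][C:2]2(CCCC2)[S:9]1`. On the left, C3 carries one hydrogen and an ester group, whose carbonyl carbon stands right next to C3 and bears a methoxy group. C3 is double bonded to N8, the central nitrogen, which has a formal positive charge. N8 is double bonded to N4, the end nitrogen, which has a formal negative charge. In the other partner, `[S:9]=[C:2]1CCCC1`, C2 is double bonded to S9, and S9 carries nothing else. C2 belongs to a ring of five carbons, and the two atoms next to it in that ring are methylene groups.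

The step drawn here, read from left to right, is a 1,3-dipolar cycloaddition of a diazo compound to a thiocarbonyl group.

Now compare the neighbours of each reacting atom across the arrow, in the product `COC(=O)[C@H:3]1[N:8]=[N:4][C:2]2(CCCC2)[S:9]1`. Two new bonds appear. C3-S9 forms, linking the diazo carbon to the sulfur. N4-C2 forms, linking the end nitrogen to the thiocarbonyl carbon. C3-N8 drops to a single bond, and S9-C2 drops to a single bond. No bond is drawn as breaking outright. N8 and N4 are drawn with a double bond on both sides of the arrow, while their formal charges are gone on the right.

C3 now has four neighbours: the hydrogen, the ester group, N8 and S9. C2 also has four: N4, S9 and the two methylene groups. C2 is thus shared by two rings, the carbocycle it started in and the new ring that runs through S9, C3, N8 and N4. The ester group and the methylene groups keep their bonds as drawn, so all the bond changes lie among C3, N8, N4, C2 and S9.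

At the saddle point these reacting atoms form a ring of five atoms. So the question becomes a concrete one: how far have the two forming bonds come at that point, and where does that place this step among its like?

How far a bond has come means the share that it has made of its change in Wiberg bond order between the path's two ends; energies are electronic, at B3LYP-D3(BJ)/def2-SVP, in the gas phase, counted from the complex of the two partners. The barrier comes to 17.8 kcal/mol, the reaction energy to -11.5 kcal/mol. The saddle point has C3-S9 at 2.41 Å (bond order 0.35) and N4-C2 at 2.17 Å (bond order 0.36). The 49 steps of its class, computed alike, have a median of 31% for how far the two forming bonds have come at the saddle point, and eight of ten lie between 27% and 37%; here it is 36% on the mean: this step lies at the upper edge of that span, within a point of its end. Up to a reaction energy of -23.1 kcal/mol, their median, these steps make up the more downhill half, with saddle points at a median of 28%; the other half at 36%: in this class the bonds have come less far at the saddle points of the more downhill steps; this step is of the less downhill half. Taken class by class, 154 classes computed alike: the classes' saddle points lie at a median of 26% in the third with the most downhill median reaction energies (-108.0 kcal/mol to -35.0 kcal/mol), 39% in the middle third, 51% in the third at the uphill end (-10.0 kcal/mol to +38.3 kcal/mol); this step's class, at -23.1 kcal/mol, belongs to the middle third; for related steps textbooks know this direction, the more downhill the earlier the saddle point, as the Hammond postulate. In this step's class the bonds have come within 6 points of the class's median in eight of ten or more of the steps: so much to allow for on a next step of the class; less far the more downhill that next step is. With the geometries unchanged, a better level, ωB97M-V/def2-TZVP, gives this step a reaction energy of -19.5 kcal/mol. At ωB97M-V/def2-TZVP the median reaction energy for this step's class would be about -31 kcal/mol in place of -23.1 kcal/mol.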